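Here is the step I promised you, drawn from start to end: `[Rh+2:4]<-1<-2<-3<-4(<-[n:1]5[nH]c(=O)c6c(cccc6)c5-c5c(ccc[cH:3]5)C)(<-[cH]5[cH]4[cH-]1[cH]2[cH]35)[O:6]C(C(C)(C)C)=[O:5]>>[Rh+2:4]<-1<-2<-3<-4<-5([c:3]6c(-c7c8c(cccc8)c([nH][n:1]75)=O)c(ccc6)C)(<-[cH]5[cH]4[cH]3[cH-]1[cH]25)<-[O:6]=C(C(C)(C)C)[OH:5]`. OrbMol v2 (a neural network potential) gave both energies and geometries. Walk with me from the tail of the drawing, the fused benzene ring of the phthalazinone, towards the metal. That ring shares an edge with a second ring, which holds a carbonyl, a nitrogen bearing hydrogen, and then N1. The carbon next to N1 carries another benzene ring, with a methyl group on one flank and C3, bearing H3, on the other. N1 sits on Rh4, and at this point the notation needs a word. Arrows in the drawing mark atoms through which ligands lend electrons to the metal, and arrows from neighbouring carbons stand for one side-on hold. In the starting complex Rh4 bears cyclopentadienyl and pivalate. The pivalate, with its tert-butyl group, reaches Rh4 through O6. The change drawn is a metalation of an aromatic carbon by rhodium, with the proton passed to a bound carboxylate. By the drawing, Rh4-C3 and H3-O5 form, and C3-H3 breaks. In the end drawing the pivalate has become pivalic acid, still held through O6, and a new ring runs through Rh4, N1, two carbons and C3.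

The drawing leaves a few things open. Is C3 already near Rh4 before anything moves? At the start C3 is within reach of Rh4, a contact that is not drawn. What is O5 doing at the outset? The start is the form with one arm of the carboxylate free, and the cost of reaching it from the chelate is left out. What charge does the whole assembly carry? The system bears one positive charge, and no counterion was included.

Now for the shape, taking the atoms that move first. At the saddle point Rh4-C3 is 2.20 Å; it is 2.56 Å before the step and 2.03 Å after the step. C3-H3 is 1.09 Å before the step and 1.32 Å in the transition state. At the saddle point H3-O5 is 1.33 Å, after the step 0.98 Å. The angle C3-H3-O5 is 167° at the saddle. Then come the atoms that stay on the metal. Rh4-N1 is 2.09 Å at all three points. Before the step Rh4-O6 is 2.02 Å, at the saddle point 2.06 Å, after the step 2.13 Å. At the transition state the angle N1-Rh4-C3 is 76°, after the step 78°. At the saddle point the angle O6-Rh4-C3 comes to 100°.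

OrbMol v2 approximates ωB97M-V/def2-TZVPD; a small network taught at this level on like steps corrected the electronic energies. With that settled, we can turn to the energies. The scale is gas-phase electronic energy, from the first minimum. The path passes through a saddle point 7.8 kcal/mol above the start. The path began from one initial conformer. Counted from the start, the final form is 7.7 kcal/mol lower. That leaves 15.5 kcal/mol for the reverse step. One last note for your own reading of these figures: the electronic energies contain no zero-point energy, while a hydrogen moves in this step.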